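Question: by what path, and over how high a barrier, does this reaction run: `c1ccc([C:6]2=[CH:2][CH:3]=[CH:1][C@H:9]2[SiH3:5])nc1>>c1ccc([C@@:6]2([SiH3:5])[CH:9]=[CH:1][CH:3]=[CH:2]2)nc1`?

The reactant `[SiH3:5][C@@H:9]1[CH:1]=[CH:3][CH:2]=[C:6]1c1ccccn1` contains a five-membered carbon ring. C9 is its saturated carbon, and it carries the silyl group and one hydrogen. Its neighbour C6 carries the pyridyl group and is doubly bonded to C2. The remaining ring atoms are C3 and C1, which are doubly bonded to each other, and C1 closes the ring back onto C9. So the silyl group and the pyridyl group stand on adjacent ring carbons, and the double bonds C6-C2 and C3-C1 are joined through the single bond C2-C3.

In the product `[SiH3:5][C:6]1(c2ccccn2)[CH:9]=[CH:1][CH:3]=[CH:2]1` the silyl group stands on C6 beside the pyridyl group. C6 is now the saturated ring carbon, and C9 is a doubly bonded ring carbon with one hydrogen. Comparing the two drawings, Si5-C6 forms and Si5-C9 breaks. C9-C1 rises to a double bond, and C2-C3 rises to a double bond. C6-C2 drops to a single bond, and C3-C1 drops to a single bond. The pyridyl group stays attached to C6 on both sides of the arrow.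

As drawn, from left to right, this step is a [1,5]-sigmatropic shift of a silyl group around a cyclopentadiene ring.

From the structures one would expect a single motion through one transition state. The forecaster reasoned that the large, diffuse valence orbitals of silicon could bridge C6 and C9 at once. It reasoned that the old bond need not be cut before the new one started to form. The two bonds should therefore change together, on a path of one stage. The forecaster argued that the pyridyl group would lose its conjugation with the diene when C6 became saturated. The step should then be uphill and the transition state late. The forecaster expected that balance to lift the barrier, and it expected the ease of silyl migration to keep the barrier in check.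

The answer now goes along the path. Unless something else is named, an energy here is an electronic energy at B3LYP-D3(BJ)/def2-SVP in the gas phase, and a barrier is counted from the minimum at the reactant end of the path. The bond orders are of Wiberg's kind, in the IAO basis.

What to look at in the molecule is how far silicon stands from each of its two ring carbons, Si5-C9 on the side it leaves and Si5-C6 on the side it reaches. In the calculation, at 24% of the stretch of the path in which the bonds change the electronic energy at B3LYP-D3(BJ)/def2-SVP in the gas phase is 9.7 kcal/mol above the minimum at the reactant end of the path, with Si5-C6 at 2.42 Å (bond order 0.12), Si5-C9 at 1.99 Å (0.71).

Where does the transition state lie? The transition state lies at 51% of the stretch of the path in which the bonds change. The same two silicon distances are the thing to read there. At 51% of the stretch of the path in which the bonds change the electronic energy at B3LYP-D3(BJ)/def2-SVP in the gas phase is 17.0 kcal/mol above the minimum at the reactant end of the path, with Si5-C6 at 2.16 Å (bond order 0.41), Si5-C9 at 2.18 Å (0.41).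

How high is the climb? The calculation gives a barrier of 17.0 kcal/mol in electronic energy above the minimum at the reactant end of the path at B3LYP-D3(BJ)/def2-SVP in the gas phase. Beside it stands a barrier of 14.5 kcal/mol in electronic energy above the minimum at the reactant end of the path at ωB97M-V/def2-TZVP//B3LYP-D3(BJ)/def2-SVP in the gas phase. On the height of the climb, the blind forecast of 17.0 kcal/mol for the barrier in electronic energy above the minimum at the reactant end of the path at B3LYP-D3(BJ)/def2-SVP in the gas phase came out exactly right, which counts as a hit. The blind forecast that the transition state would be late does not hold: judged by how far the bond changes have come, the transition state is central.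

Do the two silicon-carbon bonds change together or one after the other? Si5-C6 reaches half of its change at 50% of the stretch of the path in which the bonds change. Si5-C9 reaches half of its change at 50% of that stretch. The blind forecast that the two bonds would change together along the path is left without a verdict here. For the shape of the path, the forecast that the path would run in one stage holds: along the path the bonds change in one stage.

Beyond the transition state the same pair of distances is read once more. At 99% of the stretch of the path in which the bonds change the electronic energy at B3LYP-D3(BJ)/def2-SVP in the gas phase is 7.5 kcal/mol above the minimum at the reactant end of the path, with Si5-C6 at 1.96 Å (bond order 0.72), Si5-C9 at 2.63 Å (0.06). At 99% of that stretch the path is not yet at its end: the energy there lies 2.1 kcal/mol above the minimum at the product end of the path. The step has a 5.4 kcal/mol reaction energy in electronic energy between the minima at the two ends of the path at B3LYP-D3(BJ)/def2-SVP in the gas phase.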